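Read the two reactants as drawn, `[H]/N=[C:5](\C=C)[C:9](=C)C` and `[NH3:1]`. C5 is an imine carbon: it is doubly bonded to a nitrogen that bears a hydrogen, and it carries a vinyl group. Its third neighbour is C9, the inner carbon of an isopropenyl group, which has a terminal methylene group and a methyl group. The other reactant is ammonia, N1 with three hydrogens, one of them H1.

The products are `[H]/N=[CH:5]\C=C` and `C=[C:9](C)[NH2:1]`. Setting the two sides next to each other gives the bookkeeping. C9-C5 breaks and N1-H1 breaks. C9-N1 forms and C5-H1 forms. So ammonia is added across the single bond that ties the imine carbon to the isopropenyl carbon, the amino group goes to C9 and the hydrogen to C5. The reacting atoms C5, C9, N1 and H1 form a ring of four atoms at the transition state.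

What would one expect from the drawings alone? The forecaster reasoned that a four-membered ring of this kind is a poor arrangement for exchanging two sigma bonds. It thought that the groups on C5 and C9 would give little relief, so the barrier should be very high. For the geometry the forecaster pictured the hydrogen transfer as the more advanced event, with N1-H1 expected to be clearly stretched and weakened. The new C9-N1 bond should still be long, the forecaster argued, because N1 approaches a carbon whose pi system would have to rehybridise. By shares of change in bond order, N1-H1 was expected to be further along than C9-N1.

Bond orders (Wiberg, IAO basis) and IAO charges are ours, at B3LYP-D3(BJ)/def2-SVP on the geometries of the RGD1 data set. The saddle point and the energies are that set's own: electronic energies at B3LYP-D3/TZVP in the gas phase, each side as the set optimised it, each molecule on its own. The set assigned the saddle point to this reaction with a trained classifier, and it reports no path followed from it at a DFT level.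

The optimised saddle point has C5-H1 at 2.07 Å and C9-N1 at 1.51 Å and N1-H1 at 1.04 Å and C9-C5 at 2.35 Å at the transition state. For the carbon-nitrogen contact, the forecast of 1.95 Å for C9-N1 is 0.44 Å longer than the calculated value. The forecast of 1.30 Å for N1-H1 is 0.26 Å longer than the calculated value.

How far has each bond come? At the heavy atoms, C9-N1 has made 78% of its change in bond order, and C9-C5 has made 76% of its change in bond order. The two bonds to H1 come next: N1-H1 has made 18% of its change in bond order, and C5-H1 has made 8% of its change in bond order. Turning to the pair that was ranked: the forecast that N1-H1 would be further along than C9-N1 at the transition state does not hold: at the transition state, C9-N1 is further along than N1-H1; by the shares of their change, 78% for C9-N1 and 18% for N1-H1. The spread among the four bonds shows up as a synchronicity of 0.53 at the transition state. As for where the saddle point sits between the two sides, this is a central transition state.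

Now the price. The calculation finds a 77.8 kcal/mol barrier above the separate reactants. On that height, the blind forecast of 68.0 kcal/mol for the barrier lies 9.8 kcal/mol under the calculated value. Comparing the two sides gives a reaction energy that comes to 2.9 kcal/mol. The way back has a reverse barrier of 74.9 kcal/mol above the separate products.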